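What did the forecaster have? It had the drawn structures, the bonds that change, the level and the medium. It had no number from the calculation. I look at the same drawing first: `Cc1ccccc1Cn1ccnc1C[N@H+:10](C(C)C)[C@@:6](C)(Oc1ccccc1)[O-:9].[nH:1]1cccc[c:8]1=[O:5]>>c1c(C)c(ccc1)Cn1c(C[N:10](C(C)C)[C@@:6]([OH:9])(C)Oc2ccccc2)ncc1.c1[c:8]([OH:5])[n:1]ccc1`

The change drawn is a proton relay via 2-pyridone which converts a zwitterionic tetrahedral adduct into the neutral form.

I read the left side. The substrate has a methylbenzyl group on an imidazole ring. A methylene group joins that ring to N10. N10 bears an isopropyl group, H10 and C6, and it carries a formal plus charge. C6 bears a methyl group, a phenoxy group and O9, which carries a formal minus charge. The pyridone is a six-membered ring. In it N1 bears H1, and C8 carries O5.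

Now the right side. O9 carries the former H1 and N10 has lost H10. N1 has lost H1 and O5 carries the former H10. So two bonds form and two break. O9-H1 forms and H10-O5 forms. N10-H10 breaks and N1-H1 breaks.

Next comes the forecaster's reasoning, which I retell in short. The forecaster reasoned that the charge-separated adduct would be strongly disfavoured in the gas phase. The forecaster argued that an alkoxide next to an ammonium centre would pair a very strong base with a strong acid. Neutralising the charges should release much energy. The forecaster judged that this release should hold the barrier down. Zero-point effects should pull the free energy barrier down further, since the transferring protons would lose stiff stretching modes at the transition state.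

The lengths came from a second argument. The forecaster thought O9 the most basic site. The forecaster judged the N-H bond of the pyridone fairly acidic. H1 should sit close to O9 at the saddle, having largely left N1. That should leave O5 basic enough to pull H10 from the ammonium nitrogen. H10 should stay mainly on N10, in a tight contact with O5.

Now I turn to the calculation.

The source of both geometries and energies is OrbMol v2 (a neural network potential).

The zero is the minimum on the reactant side, in gas-phase free energy (298 K and 1 atm, low modes after Grimme); at the reactant end the molecules lie together as a single complex.

I take the height of the step. The climb comes out as a 1.7 kcal/mol barrier. The start is one located arrangement of the partners, in one conformer, which need not be the lowest.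

The blind guess of 3.0 kcal/mol for the barrier came out 1.3 kcal/mol too high.

I note the balance of the step as well: a reaction energy of -1.2 kcal/mol, between the minima at either end, the products lying together as one complex. At this level and between these minima, the step releases less energy than the forecaster expected.

I move on to the geometry, and I begin with the two bonds that break. The reactant shows N10-H10 measuring 1.04 Å at the start of the path and an N1-H1 distance of 1.05 Å at the reactant end of the path. The saddle point shows N10-H10 measuring 1.09 Å in the transition state and an N1-H1 distance of 1.35 Å at the saddle.

Bond orders are my next check. Wiberg bond orders are those of GFN2-xTB. Around H1 I find an N1-H1 bond order of 0.36 in the transition structure and an O9-H1 bond order of 0.51. Around H10 I find an N10-H10 bond order of 0.71 and an H10-O5 bond order of 0.17. The carbon-oxygen bonds show a C6-O9 bond order of 1.14 and an O5-C8 bond order of 1.40.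

I go back to lengths for the forming bonds. O9-H1 comes with O9-H1 at 1.00 Å at the product end of the path and an O9-H1 distance of 1.16 Å at the transition state.

The guess of 1.15 Å for O9-H1 was 0.01 Å too short.

H10-O5 remains, with H10-O5 of length 1.00 Å at the product end and an H10-O5 distance of 1.51 Å at the saddle.

The forecast of 1.45 Å for H10-O5 turned out 0.06 Å too short. The potential aims to copy ωB97M-V with def2-TZVPD. The energy of the saddle point was lowered by three tenths of a kcal/mol, a correction fitted to DFT on steps of this kind.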